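Before any number, what can be read off the drawing? The diene `CC(=O)O/[CH:3]=[CH:2]\[CH:6]=[CH2:4]` carries an acetoxy group on C3, its inner carbons are C2 and C6, and C4 is a methylene end. The aldehyde `FC(F)[CH:7]=[O:8]` has a difluoromethyl group on C7, and O8 is the carbonyl oxygen.

What has to change? Two new bonds must close a ring of six atoms, and the two partners can meet in two ways. The meta paths join C4 to C7 and C3 to O8, as in `CC(=O)O/[CH:3]=[CH:2]\[CH:6]=[CH2:4].FC(F)[CH:7]=[O:8]>>CC(=O)O[C@H:3]1[CH:2]=[CH:6][CH2:4][C@@H:7](C(F)F)[O:8]1`. The ortho paths join C3 to C7 and C4 to O8, as in `CC(=O)O/[CH:3]=[CH:2]\[CH:6]=[CH2:4].FC(F)[CH:7]=[O:8]>>CC(=O)O[C@H:3]1[CH:2]=[CH:6][CH2:4][O:8][C@H:7]1C(F)F`. On every path C7-O8 drops to a single bond, C2-C6 rises to a double bond, and C2-C3 and C4-C6 drop to single bonds. In the meta products C3 ends up bonded to two oxygens, the ester oxygen and O8. In the ortho products C3 is bonded to C7 instead.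

Each of these two ways also goes by two names, exo and endo, with the same bonds made. The exo meta path gives `CC(=O)O[C@H]1C=CC[C@@H](C(F)F)O1`, the endo ortho path `CC(=O)O[C@@H]1C=CCO[C@H]1C(F)F`, the exo ortho path `CC(=O)O[C@H]1C=CCO[C@H]1C(F)F` and the endo meta path `CC(=O)O[C@@H]1C=CC[C@@H](C(F)F)O1`.

What could be guessed from these drawings alone? The forecaster reasoned that the ester oxygen on C3 would feed its lone pair into the diene and make C4 the most nucleophilic carbon. The forecaster thought that the fluorines would make C7 the strongly electrophilic site, and that O8 would be the nucleophilic end. The forecaster expected that the meta paths would pair the best donor carbon with the best acceptor carbon and would stabilise an acetal-like carbon at C3. The ortho paths, with that pairing reversed, should be distinctly higher. The forecaster mistakenly judged that the difluoromethyl group would be pushed against the acetoxy group on the endo paths (with this Z diene it is the exo paths that put the two groups on the same face of the new ring), and expected that exo would lie below endo in each pair. The gap between the meta and ortho pairs should be larger than the gap within a pair.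

Here the level is ωB97M-V/def2-TZVP//B3LYP-D3(BJ)/def2-SVP in the gas phase, energies are told in electronic energy and a barrier is measured from the separated molecules, save where something else is named. The blind forecast that the barriers would rise in the order the exo meta path, the endo meta path, the exo ortho path and the endo ortho path does not hold: in rising order of the barrier in electronic energy above the separated molecules at ωB97M-V/def2-TZVP//B3LYP-D3(BJ)/def2-SVP in the gas phase: the exo meta path, 18.7 kcal/mol, and the endo meta path, 19.1 kcal/mol, about the same; the endo ortho path, 23.5 kcal/mol; the exo ortho path, 27.8 kcal/mol.

How wide is the whole field? The calculation spreads the four paths over a range of 9.1 kcal/mol between the lowest and the highest value of the barrier in electronic energy above the separated molecules at ωB97M-V/def2-TZVP//B3LYP-D3(BJ)/def2-SVP in the gas phase in the series.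

Can the two meta paths be separated at all? In the calculation, the barrier in electronic energy above the separated molecules at ωB97M-V/def2-TZVP//B3LYP-D3(BJ)/def2-SVP in the gas phase of the exo meta path and that of the endo meta path lie 0.4 kcal/mol apart, which counts as about the same. The exo meta path and the endo meta path lie too close to name a winner.

And what stands between them and the ortho paths? Computed, the barrier in electronic energy above the separated molecules at ωB97M-V/def2-TZVP//B3LYP-D3(BJ)/def2-SVP in the gas phase of the exo meta path lies 4.8 kcal/mol below that of the endo ortho path. Likewise, the barrier in electronic energy above the separated molecules at ωB97M-V/def2-TZVP//B3LYP-D3(BJ)/def2-SVP in the gas phase of the exo meta path lies 9.1 kcal/mol below that of the exo ortho path.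

What do these saddle points look like? At each one the reacting atoms form a ring of six atoms, and the question is how far the two new bonds have come. By bond order is meant the Wiberg bond order in the IAO basis, at B3LYP-D3(BJ)/def2-SVP.

Take the exo meta path: C4-C7 stands at 47% of its change in bond order at the transition state of the exo meta path, and C3-O8 stands at 28% of its change in bond order. At the transition state of the exo meta path, C4-C7 is further along than C3-O8, and the transition state of the exo meta path is early.

What of the endo ortho path? Here C3-C7 stands at 48% of its change in bond order at the transition state of the endo ortho path, and C4-O8 stands at 36% of its change in bond order. The transition state of the endo ortho path is central.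

And the exo ortho path? Here C3-C7 stands at 45% of its change in bond order at the transition state of the exo ortho path, and C4-O8 stands at 37% of its change in bond order. The transition state of the exo ortho path is central.

The endo meta path remains: C4-C7 stands at 48% of its change in bond order at the transition state of the endo meta path, and C3-O8 stands at 28% of its change in bond order. C4-C7 is further along than C3-O8 at the transition state of the endo meta path, and the transition state of the endo meta path is early.

How evenly do the two forming bonds move across the four paths? In rising order of the synchronicity at the transition state: the endo meta path, 0.73, and the exo meta path, 0.75, about the same; the endo ortho path, 0.85; the exo ortho path, 0.91.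

What remains is the other end of each path, the products. In rising order of the reaction energy in electronic energy between the separate, relaxed molecules of the two sides at ωB97M-V/def2-TZVP//B3LYP-D3(BJ)/def2-SVP in the gas phase: the endo meta path, -39.1 kcal/mol; the exo meta path, -35.4 kcal/mol; the exo ortho path, -33.1 kcal/mol; the endo ortho path, -31.9 kcal/mol.

Does the reaction energy go along with the barrier here?

Among the four paths, in four of the five pairs that differ in both, the lower barrier in electronic energy above the separated molecules at ωB97M-V/def2-TZVP//B3LYP-D3(BJ)/def2-SVP in the gas phase goes with the lower reaction energy between the separate, relaxed molecules of the two sides, in the other one with the higher.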